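Two bonds have to be made and broken in `CCOC(=O)C(C)(C)[CH:3]=[O+:5][BH3-:7]>>CCOC(=O)C(C)(C)[CH2:3][O:5][BH2:7]`: H7-C3 forms and B7-H7 breaks. As drawn, from left to right, this step is a hydride shift from boron to carbon in the Lewis adduct of a borane and a carbonyl compound.

The molecule on the left is an ethyl ester. The carbon next to its ester carbonyl group bears two methyl groups and C3, and C3 is double-bonded to O5, an oxygen that also carries the boron atom B7. C3 has three neighbours on this side, one of them a hydrogen of its own. B7 has four neighbours: O5, H7 and two further hydrogens. As drawn, O5 carries a formal positive charge and B7 a formal negative charge, and the molecule as a whole is neutral.

The molecule on the right is again an ethyl ester with the same two methyl groups, and it is also an alkoxyborane at the end of its chain. C3 is now a methylene carbon with four neighbours, the former H7 being one of its two hydrogens, and C3-O5 drops to a single bond. B7 has three neighbours here, O5 and two hydrogens. Neither O5 nor B7 bears a formal charge on this side.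

Everything here is at B3LYP-D3(BJ)/def2-SVP in the gas phase, the geometries and harmonic frequencies too; in this class one molecule becomes another; both reaction energies are differences between the reactant and the product, each at its lowest located minimum, product side less reactant side. This step's reaction energy: -38.5 kcal/mol in electronic energy, -36.0 kcal/mol with zero-point energy; the correction is +2.5 kcal/mol. Every vibration keeps some energy even at absolute zero, its zero-point energy; as many molecules leave as entered, and what changes is how stiff the vibrations are. Taking every class together, over 14,077 computed steps in which one molecule becomes another, none larger than 26 non-hydrogen atoms, the middle one of the corrections is 0.0 kcal/mol; four in five stay between -0.9 kcal/mol and +1.8 kcal/mol; so a step of no known class is estimated by its electronic reaction energy unchanged, with 1.8 kcal/mol as the margin. In this one class 253 steps are counted: median correction +2.6 kcal/mol, four fifths of them between +2.1 kcal/mol and +2.8 kcal/mol; this step's own correction lies inside that range. The reaction energy with zero-point energy of a further step of this class is estimated by its electronic reaction energy plus 2.6 kcal/mol, the margin being 0.5 kcal/mol (how far that range reaches from its median); what the margin covers is the correction's spread, not the error of a reaction energy. Worked on this step, the rule by the count of molecules keeps -38.5 kcal/mol; computed: -36.0 kcal/mol; 2.5 kcal/mol apart, outside the count's margin of 1.8 kcal/mol. The class's rule on this step: -38.5 kcal/mol plus 2.6 kcal/mol gives -35.9 kcal/mol, 0.1 kcal/mol from the computed -36.0 kcal/mol, inside the class's margin of 0.5 kcal/mol; on this step the class's rule is the closer of the two.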